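Question: in the step drawn below, which bonds are new on the product side, which bonds change, and what sits at the reacting atoms?

The step as drawn is `COC(=O)C[C:4]([C-:5](C(F)(F)F)[N+:1](C)=[CH2:7])=[O:2]>>COC(=O)C[C:4]1=[C:5](C(F)(F)F)[N:1](C)[CH2:7][O:2]1`.

As drawn, from left to right, this step is a ring closure of an acyl azomethine ylide to a 4-oxazoline.

C5 carries the trifluoromethyl group and is bonded to N1 and to C4. C4 is the carbonyl carbon of a ketone, with O2 as its oxygen, and a methylene group links it to a methyl ester group. N1 carries a methyl group and is doubly bonded to C7, a methylene end with two hydrogens. The reactant has a formal positive charge on N1 and a formal negative charge on C5, and it is neutral overall.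

The product is a molecule with a five-membered ring. Neither N1 nor C5 bears a formal charge on this side. One bond is new: C7-O2 forms, joining the methylene end to the oxygen of the former ketone. No bond breaks as drawn. N1-C7 drops to a single bond. C4-O2 drops to a single bond. C5-C4 rises to a double bond. C7 now stands between N1 and O2, and each carbon of the new double bond holds one ring heteroatom, O2 on C4 and N1 on C5.

The two levels differ in how the energy is computed, not in the structures: the geometries are those of B3LYP-D3(BJ)/def2-SVP; a reaction energy is the difference between the reactant and the product, each at its lowest located minimum; all energies are electronic energies in the gas phase. This step's reaction energy is -14.6 kcal/mol at M06-2X/def2-TZVP and -14.8 kcal/mol at ωB97M-V/def2-TZVP, a shift of -0.2 kcal/mol. Over 55 counted steps of this class, the median shift is -1.2 kcal/mol, with eight of ten between -1.5 kcal/mol and -0.7 kcal/mol; this step, one of those counted, lies over that span. For a further step of this class, the estimate of the reaction energy at ωB97M-V/def2-TZVP is the value at M06-2X/def2-TZVP less 1.2 kcal/mol; 0.5 kcal/mol is the margin, as far as that span reaches from the median; that margin is on the change of level alone. Worked on this step, -14.6 kcal/mol less 1.2 kcal/mol makes -15.8 kcal/mol, where ωB97M-V/def2-TZVP gives -14.8 kcal/mol, a gap of 1.0 kcal/mol, outside the margin; if the 1.2 kcal/mol is left out, the gap comes to 0.2 kcal/mol, which is less: this step fares better without the rule.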